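Notes to self on what "the barrier" means for this step. The reactant is `C[C@H:4](Cl)[C:7](=O)[N:8]=[N+:5]=[N-:1]`. C4 carries a methyl group, a chlorine and a hydrogen, and it is bonded to the carbonyl carbon C7. C7 is bonded to N8, the inner nitrogen of the azide chain, and N5 and N1 come behind it. To reach `C[C@H:4](Cl)[N:8]=[C:7]=O` and `[N:5]#[N:1]`, C4-N8 forms, while C4-C7 breaks and N8-N5 breaks. In the drawn product C7-N8 rises to a double bond.

From the structures one would expect the shift of C4 and the departure of dinitrogen to share one transition state. The forecaster reasoned that a migrating carbon moves more easily when it can carry partial positive charge. It reasoned that the methyl group should help, and that the chlorine would pull density away yet could give lone-pair density back. The forecaster concluded that C4 would behave roughly like an ordinary secondary alkyl group, perhaps slightly worse, and guessed a barrier a little below that of a primary migrating carbon. For the reaction energy the forecaster argued that the new triple bond of dinitrogen and the strong double bonds of the isocyanate should make the step strongly exothermic.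

Convention before any energy: unless something else is named, an energy here is an electronic energy at ωB97M-V/def2-TZVP on geometries from B3LYP-D3(BJ)/def2-SVP in the gas phase, and a barrier is counted from the reactant at its lowest located minimum. For the saddle point the calculation finds a barrier in electronic energy above the reactant at its lowest located minimum at ωB97M-V/def2-TZVP//B3LYP-D3(BJ)/def2-SVP in the gas phase that comes to 27.8 kcal/mol. On the height of the climb, the blind forecast of 27.0 kcal/mol for the barrier in electronic energy above the reactant at its lowest located minimum at ωB97M-V/def2-TZVP//B3LYP-D3(BJ)/def2-SVP in the gas phase was 0.8 kcal/mol too low, which counts as a hit. The blind forecast of -41.0 kcal/mol for the reaction energy in electronic energy between the separate, relaxed molecules of the two sides at ωB97M-V/def2-TZVP//B3LYP-D3(BJ)/def2-SVP in the gas phase was 14.7 kcal/mol too high.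

Now the kind of energy, one layer at a time. Zero-point energy comes next: going from electronic energy to electronic energy with zero-point energy at B3LYP-D3(BJ)/def2-SVP in the gas phase lowers the barrier, counted from the reactant at its lowest located minimum, by 3.0 kcal/mol. The enthalpy of activation is the enthalpy of the saddle point minus that of the reactant, meaning the electronic energy with zero-point and thermal terms added on both sides. Here going from electronic energy to enthalpy at B3LYP-D3(BJ)/def2-SVP in the gas phase lowers the barrier, counted from the reactant at its lowest located minimum, by 2.5 kcal/mol. In harmonic free energy the same saddle point has a barrier in free energy (harmonic, 1 atm) above the reactant at its lowest located minimum at ωB97M-V/def2-TZVP//B3LYP-D3(BJ)/def2-SVP in the gas phase that comes to 24.2 kcal/mol.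

Then the starting point of the count. Counting from the other available starting point, the path end, gives a barrier in electronic energy above the minimum at the reactant end of the path at ωB97M-V/def2-TZVP//B3LYP-D3(BJ)/def2-SVP in the gas phase that comes to 27.8 kcal/mol.

The value I want to quote later, with the low modes treated and the standard state changed, is a barrier in free energy (low modes after Grimme, 1 M) above the reactant at its lowest located minimum at ωB97M-V/def2-TZVP//B3LYP-D3(BJ)/def2-SVP in the gas phase that comes to 24.3 kcal/mol.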